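The bonds to make in `[CH:8]#[N+:5][NH-:4].C1CC1[C:6](C1CC1)=[O:3]>>C1CC1[C:6]1(C2CC2)[NH:4][N:5]=[CH:8][O:3]1` are C8-O3 and N4-C6. No bond in the drawing breaks outright. O3-C6 drops to a single bond, and C8-N5, drawn triple on the left, is drawn double on the right. The three-atom unit carries a formal plus charge on N5 and a formal minus charge on N4, with C8 at its far end holding one hydrogen. The ketone carbon C6 holds two cyclopropyl groups, and both stay on it in the product. Which end of the three-atom unit meets which end of the carbonyl group? The drawing answers that: C8 goes to O3 and N4 goes to C6, and the product is a five-membered ring running C6, N4, N5, C8, O3.

As drawn, from left to right, this step is a 1,3-dipolar cycloaddition of a nitrile imine to a carbonyl group.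

When I plan a reaction, I ask how high the climb to the saddle point is. From what starting point is that height measured? And how far does the number move when the same structures go through another method?

To keep the figures straight, unless something else is named, barriers are counted from the separated molecules and given in electronic energy, in the gas phase, at ωB97M-V/def2-TZVP//B3LYP-D3(BJ)/def2-SVP. The calculation puts this step at an 11.6 kcal/mol barrier in electronic energy above the separated molecules at ωB97M-V/def2-TZVP//B3LYP-D3(BJ)/def2-SVP in the gas phase. That count starts from two molecules apart. The two partners also form a complex, a minimum at the reactant end of the path, and it offers a second place to start. That starting point comes with a 16.9 kcal/mol barrier in electronic energy above the complex of the two partners at ωB97M-V/def2-TZVP//B3LYP-D3(BJ)/def2-SVP in the gas phase. Both figures describe one and the same structure at the top of the path.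

As for the distance between the two starting points, counted from the complex of the two partners the barrier in electronic energy at B3LYP-D3(BJ)/def2-SVP in the gas phase is 6.8 kcal/mol higher than counted from the separated molecules. One caution: in a basis of this size each partner borrows the other's basis functions once the two are close, which lowers the complex and the transition state by a few kcal/mol against the separated molecules (basis-set superposition).

Now hold the geometries still and change only the method used for the energy. On the geometries optimised at B3LYP-D3(BJ)/def2-SVP, the saddle point's and those of the minima on both sides, the barrier in electronic energy above the separated molecules in the gas phase comes to 9.5 kcal/mol at B3LYP-D3(BJ)/def2-SVP, 15.9 kcal/mol at B3LYP/6-31G(d), 12.7 kcal/mol at B3LYP-D3(BJ)/def2-TZVP, 12.7 kcal/mol at ωB97X-D/6-311+G(d,p) and 11.6 kcal/mol at ωB97M-V/def2-TZVP. I read that row one entry at a time, each against the entry for the method that produced the geometries. The entry after that reference in the row comes out like this: set against B3LYP-D3(BJ)/def2-SVP, B3LYP/6-31G(d)//B3LYP-D3(BJ)/def2-SVP raises the barrier, counted from the separated molecules, by 6.4 kcal/mol; both barriers are in electronic energy in the gas phase. Next along, set against B3LYP-D3(BJ)/def2-SVP, B3LYP-D3(BJ)/def2-TZVP//B3LYP-D3(BJ)/def2-SVP raises the barrier, counted from the separated molecules, by 3.2 kcal/mol; both barriers are in electronic energy in the gas phase. Then, set against B3LYP-D3(BJ)/def2-SVP, ωB97X-D/6-311+G(d,p)//B3LYP-D3(BJ)/def2-SVP raises the barrier, counted from the separated molecules, by 3.2 kcal/mol; both barriers are in electronic energy in the gas phase.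

Where does the step lead? With C8-O3 and N4-C6 in place, the ring is closed. The path ends with a reaction energy that comes to -43.2 kcal/mol in electronic energy between the minima at the two ends of the path at ωB97M-V/def2-TZVP//B3LYP-D3(BJ)/def2-SVP in the gas phase. It also shows a reaction energy that comes to -35.0 kcal/mol in electronic energy between the minima at the two ends of the path at B3LYP-D3(BJ)/def2-SVP in the gas phase.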